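Student: When somebody quotes the barrier of this cycloaddition, which number do they mean?

Let us begin with the structures. In `Br[c:9]1o[cH:2][cH:8][cH:3]1` a five-membered ring holds one oxygen and four carbons; C9 carries the bromine, and C2 stands on the other side of the oxygen. In `O=C[C:5](F)=[CH2:7]` C5 carries both the fluorine and the formyl group, while C7 is a plain methylene end. C9-C7 forms and C2-C5 forms, which gives `O=C[C@:5]1(F)[C@H:2]2O[C@:9](Br)([CH:3]=[CH:8]2)[CH2:7]1`. C3-C8 rises to a double bond, and C7-C5 drops to a single bond. The reacting atoms form a ring of six atoms at the saddle point, which is endo with the formyl group s-cis.

The forecaster reasoned that the formyl group should make the alkene a good acceptor toward the furan ring, so that the climb would stay moderate. It reasoned that the quaternary C5, the bridgehead C9 and the loss of the furan's ring current would push the other way. For the reaction energy the forecaster expected a negative value of no great size, helped by fluorine and bromine ending on saturated carbons.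

Now a convention is needed: the level is ωB97M-V/def2-TZVP//B3LYP-D3(BJ)/def2-SVP in the gas phase and the energies are given in electronic energy, unless something else is named; a barrier is counted from the separated molecules. On those terms the saddle point has a barrier in electronic energy above the separated molecules at ωB97M-V/def2-TZVP//B3LYP-D3(BJ)/def2-SVP in the gas phase that comes to 19.2 kcal/mol. On the height of the climb, the blind forecast of 16.0 kcal/mol for the barrier in electronic energy above the separated molecules at ωB97M-V/def2-TZVP//B3LYP-D3(BJ)/def2-SVP in the gas phase came out 3.2 kcal/mol too low. The blind forecast of -15.0 kcal/mol for the reaction energy in electronic energy between the separate, relaxed molecules of the two sides at ωB97M-V/def2-TZVP//B3LYP-D3(BJ)/def2-SVP in the gas phase came out 1.3 kcal/mol too high, which counts as a hit.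

That was the bare electronic energy. Zero-point energy is the vibrational energy that a molecule keeps even in its ground vibrational state. With it included, going from electronic energy to electronic energy with zero-point energy at B3LYP-D3(BJ)/def2-SVP in the gas phase moves the barrier, counted from the separated molecules, by 0.9 kcal/mol, which counts as about the same. One kind further, going from electronic energy to enthalpy at B3LYP-D3(BJ)/def2-SVP in the gas phase moves the barrier, counted from the separated molecules, by 0.4 kcal/mol, which counts as about the same. Free energy is the next kind: going from electronic energy to free energy (harmonic, 1 atm) at B3LYP-D3(BJ)/def2-SVP in the gas phase raises the barrier, counted from the separated molecules, by 14.1 kcal/mol. Treating the low modes differently, going from electronic energy to free energy (low modes after Grimme, 1 atm) at B3LYP-D3(BJ)/def2-SVP in the gas phase raises the barrier, counted from the separated molecules, by 14.5 kcal/mol. With the other standard state as well, the calculation arrives at a barrier in free energy (low modes after Grimme, 1 M) above the separated molecules at ωB97M-V/def2-TZVP//B3LYP-D3(BJ)/def2-SVP in the gas phase that comes to 31.8 kcal/mol.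

Next, the level of theory: keeping the structures of the saddle point and of the minima on both sides as B3LYP-D3(BJ)/def2-SVP gave them, the barrier in electronic energy above the separated molecules in the gas phase is 14.7 kcal/mol at B3LYP-D3(BJ)/def2-SVP, 17.7 kcal/mol at B3LYP-D3(BJ)/def2-TZVP, 11.9 kcal/mol at PBE0-D3(BJ)/def2-SVP, 18.4 kcal/mol at ωB97X-D/def2-SVP and 19.2 kcal/mol at ωB97M-V/def2-TZVP. Against the geometry's own level, in electronic energy in the gas phase, the change from B3LYP-D3(BJ)/def2-SVP to B3LYP-D3(BJ)/def2-TZVP//B3LYP-D3(BJ)/def2-SVP raises the barrier, counted from the separated molecules, by 3.0 kcal/mol. With another functional, in electronic energy in the gas phase, the change from B3LYP-D3(BJ)/def2-SVP to PBE0-D3(BJ)/def2-SVP//B3LYP-D3(BJ)/def2-SVP lowers the barrier, counted from the separated molecules, by 2.8 kcal/mol. For a third, in electronic energy in the gas phase, the change from B3LYP-D3(BJ)/def2-SVP to ωB97X-D/def2-SVP//B3LYP-D3(BJ)/def2-SVP raises the barrier, counted from the separated molecules, by 3.7 kcal/mol.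

The medium remains. For acetonitrile, going from the gas phase to a conductor-like polarizable continuum model of acetonitrile at B3LYP-D3(BJ)/def2-SVP, in electronic energy, moves the barrier, counted from the separated molecules, by 0.9 kcal/mol, which counts as about the same, while going from the gas phase to the SMD (solvation model based on density) continuum model of acetonitrile at B3LYP-D3(BJ)/def2-SVP, in electronic energy, lowers the barrier, counted from the separated molecules, by 1.5 kcal/mol. For toluene, going from the gas phase to a conductor-like polarizable continuum model of toluene at B3LYP-D3(BJ)/def2-SVP, in electronic energy, moves the barrier, counted from the separated molecules, by 0.5 kcal/mol, which counts as about the same, and going from the gas phase to the SMD (solvation model based on density) continuum model of toluene at B3LYP-D3(BJ)/def2-SVP, in electronic energy, moves the barrier, counted from the separated molecules, by 0.7 kcal/mol, which counts as about the same.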